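`Br[C:6](/[CH:1]=[CH:9]\[CH:7]=[CH2:5])=[CH2:4]>>Br[C:6]1=[CH:1][CH:9]=[CH:7][CH2:5][CH2:4]1`.

`OC[C:6](/[CH:1]=[CH:9]\[CH:7]=[CH2:5])=[CH2:4]>>OC[C:6]1=[CH:1][CH:9]=[CH:7][CH2:5][CH2:4]1`.

The two reactions drawn here belong to one class: read from left to right, each is a 6 pi electrocyclic ring closure.

The bromo member and the hydroxymethyl member share one open chain of six carbons, in the sequence C5, C7, C9, C1, C6, C4, with double bonds between C5 and C7, between C9 and C1 and between C6 and C4; the central one is drawn cis. In both, the chain ends join: C5-C4 forms, and no bond breaks. C5-C7 drops to a single bond, C9-C1 drops to a single bond and C6-C4 drops to a single bond, while C7-C9 rises to a double bond and C1-C6 rises to a double bond. The one changed group stands on C6: a bromo group in the bromo member, a hydroxymethyl group in the hydroxymethyl member. C6 gains no new bond; it is bonded directly to C4, one end of the new bond, which places the group next to a ring-closing atom. Each product is a cyclohexadiene, a six-membered ring with two conjugated double bonds, and it carries the group of its member on a ring carbon of one double bond.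

No structure is optimised anew in the solvent model: the geometries are the gas-phase ones; electronic energy and the level B3LYP-D3(BJ)/def2-SVP hold for every barrier here; both members' barriers are counted from the reactant at its lowest located minimum; at 1.0 kcal/mol or less a gap counts as too close to call. The bromo member's barrier stands at 24.2 kcal/mol and the hydroxymethyl member's at 26.0 kcal/mol in the gas phase; between the two lies a gap of 1.8 kcal/mol, the bromo member being the lower. The barriers in a conductor-like polarizable continuum model of toluene are 24.1 kcal/mol for the bromo member and 25.9 kcal/mol for the hydroxymethyl member, a gap of 1.8 kcal/mol with the bromo member as the lower. Set against the gas phase, the conductor-like model of toluene moves the bromo member's barrier by -0.1 kcal/mol and the hydroxymethyl member's by -0.1 kcal/mol; the gap, the hydroxymethyl member's barrier less the bromo member's, stays at +1.8 kcal/mol: no move, to the tenth. Taking the counted pairs of the class together, 108 pairs of 88 reactions, by size, the median move is 0.1 kcal/mol for a barrier and 0.1 kcal/mol for a gap, and eight gaps of ten move by 0.3 kcal/mol or less; where the gap is called in the gas phase, in 74 pairs, the order holds in the conductor-like model of toluene in 70, turns in none and is too close to call in 4; this pair is among those counted. If a further pair of this class is in question, what the gap is in the gas phase serves as the estimate in the conductor-like model of toluene, and 0.3 kcal/mol is what eight of ten keep within; a barrier by itself moves by 0.1 kcal/mol in the median, no further than a gap (0.1 kcal/mol); how true the continuum model is lies outside these numbers. Worked on this pair: a move of 0.0 kcal/mol, within the 0.3 kcal/mol that eight of ten keep; the order of the two holds, with the bromo member the lower in the gas phase as in the conductor-like model of toluene.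

How often such an estimate holds was counted on some computed cases of the class; for further cases it may hold less often.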